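B: How far has the ring closed by the saddle point of this step, and how high is that saddle point?

A: Start from the drawing: `C/[CH:6]=[CH:2]/[CH-:3][N+:9](c1ccoc1)=[CH2:1]>>C[C@H:6]1[CH2:1][N:9](c2ccoc2)[CH:3]=[CH:2]1`. The step drawn here, read from left to right, is a 1,5-electrocyclisation of a C-vinyl azomethine ylide.

B: Read the left side for me. What is joined to what?

A: A chain runs from C6 through C2 and C3 to N9 and on to C1. C6 carries a methyl group and is double-bonded to C2. C3 bears the formal negative charge and N9 the formal positive charge. N9 is double-bonded to C1, the methylene end. A furan ring sits on N9.

B: And the right side?

A: The product holds a five-membered ring with one nitrogen atom. The methyl group stays on C6, and the furan ring stays on N9. The drawing of the product carries no formal charge.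

B: Which bonds have to change to get there?

A: One bond forms, C1-C6, and none breaks. N9-C1 drops to a single bond, C2-C6 drops to a single bond, and C3-C2 rises to a double bond.

B: The new bond joins a methylene carbon to a carbon with a methyl group. How wide is the gap between them at the saddle point, and how much of the bond is there?

A: By bond order is meant the Wiberg bond order in the IAO basis, by charge the IAO charge, at B3LYP-D3(BJ)/def2-SVP. The optimised saddle point has a C1-C6 distance of 2.50 Å at the transition state, and the path ends with a C1-C6 distance of 1.55 Å at the product end of the path. The saddle point carries a bond order of 0.42 for C1-C6 at the transition state, and C1-C6 has covered 30% of the way to its product bond order. The saddle point is early.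

B: What about the three bonds that shift between single and double?

A: At the saddle point the calculation finds a bond order of 1.49 for C3-C2 at the transition state, a bond order of 1.23 for N9-C1 and a bond order of 1.43 for C2-C6.

B: Do the two ends of the new bond take up charge on the way there?

A: The methylene end is C1 with a charge of -0.35 e at the reactant end of the path, then C1 with a charge of -0.31 e at the transition state. The carbon with the methyl group is C6 with a charge of -0.18 e at the reactant end of the path, then C6 with a charge of -0.15 e at the transition state.

B: Is there any stop on the way between the two ends of the path?

A: The path has a single stage.

B: Then the other part of my question: how high is it?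

A: Unless something else is named, an energy here is a free energy (low modes after Grimme, 1 atm) at ωB97X-D/def2-SVP on geometries from B3LYP-D3(BJ)/def2-SVP in the gas phase and a barrier is counted from the reactant at its lowest located minimum. The climb to the saddle point comes out as an 8.8 kcal/mol barrier above the reactant at its lowest located minimum, in free energy (low modes after Grimme, 1 atm) at ωB97X-D/def2-SVP//B3LYP-D3(BJ)/def2-SVP in the gas phase.

B: And where does the step end?

A: The step closes with a reaction energy that comes to -46.5 kcal/mol between the reactant and the product, each at its lowest located minimum, in free energy (low modes after Grimme, 1 atm) at ωB97X-D/def2-SVP//B3LYP-D3(BJ)/def2-SVP in the gas phase.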